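In `COCc1ccc([C:3]#[N+:8][S-:5])cc1.Br[C:9]#[CH:6]>>COCc1ccc(-[c:3]2[n:8][s:5][cH:6][c:9]2Br)cc1`, the bonds to be made are C3-C9 and S5-C6, and the triple bonds given up are C3-N8 and C9-C6.

As drawn, from left to right, this step is a 1,3-dipolar cycloaddition of a nitrile sulfide to an alkyne.

What stands on the left? The molecule `COCc1ccc([C:3]#[N+:8][S-:5])cc1` is a nitrile sulfide, with C3 joined to N8 by the triple bond and S5 bonded to N8. N8 carries a formal positive charge and S5 a formal negative one. C3 bears a benzene ring, and a methoxymethyl group stands para to C3 on that ring. The partner `[CH:6]#[C:9]Br` is bromoethyne: C9 bears the bromine and C6 the hydrogen.

What stands on the right? One molecule stands there, `COCc1ccc(-c2nscc2Br)cc1`, an isothiazole with a five-membered ring and a para-substituted benzene ring on it. Every atom of both partners is part of it, and it carries no formal charge.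

Which atoms are newly linked? The new bond C3-C9 joins the carbon of the nitrile sulfide to the bromine-bearing carbon of the alkyne. The new bond S5-C6 joins the sulfur to the hydrogen-bearing carbon. These two bonds close the ring through C3, N8, S5, C6 and C9, and C3-N8 and C9-C6 now stand inside it as ring bonds.

Where do the substituents end up? The bromine stands on the ring carbon next to C3, which holds the benzene ring, and the hydrogen stands on the ring carbon next to the sulfur.

Energies, geometries and harmonic frequencies alike come from B3LYP-D3(BJ)/def2-SVP, gas phase; throughout this class two molecules become one; a reaction energy here is the product side's energy less the reactant side's, taken between the separate, relaxed molecules of the two sides.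

For this step the calculation gives a reaction energy of -82.8 kcal/mol in electronic energy and of -79.0 kcal/mol with zero-point energy: its correction is +3.8 kcal/mol.

The correction is a change in zero-point energy, the energy that every vibration keeps even at absolute zero: where two molecules join, part of their translation and rotation turns into new vibrations, which add to the product side's zero-point energy.

Taking every class together, over 22,029 computed steps in which two molecules become one, none larger than 28 non-hydrogen atoms, around a median of +4.5 kcal/mol, four in five of the corrections lie from +3.4 kcal/mol to +5.6 kcal/mol; where no class is known, add 4.5 kcal/mol to the electronic reaction energy and keep a margin of 1.1 kcal/mol. That margin comes from the classes counted, most of them cycloadditions, and holds less often outside them.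

Within the class, over 396 counted steps, the correction has its median at +4.1 kcal/mol; +3.6 kcal/mol to +4.8 kcal/mol holds four of five; this step lies inside that range.

Knowing the class sharpens the estimate: add 4.1 kcal/mol to the electronic reaction energy of a further step to reach the one with zero-point energy, margin 0.7 kcal/mol, that range's farthest reach from its median; both margins are on the correction between the two kinds of energy, neither on the level's own error.

On this step, by the count of molecules alone, -82.8 kcal/mol plus 4.5 kcal/mol gives -78.3 kcal/mol, 0.7 kcal/mol from the computed -79.0 kcal/mol: inside the count's margin of 1.1 kcal/mol.

By the class's rule the estimate is -82.8 kcal/mol plus 4.1 kcal/mol, or -78.7 kcal/mol: a gap of 0.3 kcal/mol to the computed -79.0 kcal/mol, inside that rule's margin of 0.7 kcal/mol; of the two the class's rule lands nearer.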